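What barrier does each of two kinds of calculation give for the step `C[O:3][C:4](C)(C)[CH2:6][OH:9]>>C[O:3][CH2:6][C:4](C)(C)[OH:9]`, and what allowance does that leave on a next step of its class? In the reactant `C[O:3][C:4](C)(C)[CH2:6][OH:9]`, C4 carries two methyl groups and the methoxy oxygen O3, and its neighbour C6 is a methylene carbon carrying the hydroxyl oxygen O9. In this step, as in every member of its class, two carbon-oxygen bonds form and two carbon-oxygen bonds break; the members are steps that start from one molecule, all from two public data sets and recomputed here. The class takes in which changing bonds share an atom and leaves out all else in a structure; in size the members go up to 9 non-hydrogen atoms. The reactant is one open-chain molecule with no ring and no formal charge, an ether and an alcohol in the same chain. C4 bears no hydrogen and C6 bears two; O3 bears a methyl group as its second substituent and O9 a hydrogen. At C4 the C4-O3 bond breaks and the C4-O9 bond forms; at C6 the C6-O9 bond breaks and the C6-O3 bond forms. At the saddle point the reacting atoms C4, O3, C6 and O9 form a ring of four atoms. New in the product `C[O:3][CH2:6][C:4](C)(C)[OH:9]` are its two carbon-oxygen bonds: the tertiary carbon C4 now bears the hydroxyl oxygen O9, and the methylene carbon C6 now bears the methoxy oxygen O3. Gas phase, electronic energies, barriers from the minimum at the reactant end of the path; the geometries come from B3LYP-D3(BJ)/def2-SVP. At B3LYP-D3(BJ)/def2-SVP this step's barrier is 80.8 kcal/mol, at ωB97M-V/def2-TZVP 83.2 kcal/mol: a move by +2.4 kcal/mol. Among the 127 steps of its class computed alike the median move is +3.4 kcal/mol; between +0.9 kcal/mol and +5.3 kcal/mol lie eight of ten: this step lies inside that span. The barrier at ωB97M-V/def2-TZVP of a next step computed alike is estimated by its barrier at B3LYP-D3(BJ)/def2-SVP with the class's median added, give or take 2.5 kcal/mol: it held in eight of ten or more of these steps. With nothing added this step's barrier at B3LYP-D3(BJ)/def2-SVP lies 2.4 kcal/mol from the one at ωB97M-V/def2-TZVP; the class's median brings it to 84.2 kcal/mol, which is 1.0 kcal/mol off: within the allowance. This step belongs to the 127 steps counted.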